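In `FC(F)(F)O[c:4]1c[c:12]([O:8][CH2:7][CH:10]=[CH2:5])[cH:1][cH:9][cH:11]1`, C1-C5 is the new bond and O8-C7 is the bond that is lost. C1 is a ring carbon next to C12, and C12 carries O8. O8 is joined to the allyl chain through C7, and C5 is the methylene end of that chain. The trifluoromethoxy group stands on C4. The other changes can be read from the product, `FC(F)(F)O[C:4]1=C[C:12](=[O:8])[C@H:1]([CH2:5][CH:10]=[CH2:7])[CH:9]=[CH:11]1`. C12-O8 rises to a double bond, and C1-C12 drops to a single bond. In the chain, C7-C10 rises to a double bond and C10-C5 drops to a single bond. In the ring, C1-C9 drops to a single bond, C9-C11 rises to a double bond and C11-C4 drops to a single bond. C1 holds one hydrogen in the product and carries the allyl chain through C5, and C7 is the new methylene end.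

The step drawn here, read from left to right, is a Claisen-type [3,3]-sigmatropic rearrangement of an allyl vinyl or allyl aryl ether, sulfide or amine.

At the transition state, six of the nine labelled atoms form a ring with a chair shape, and a bond that changes lies outside it. Three questions stand open. How high is the saddle point above the reactant? From which structure is that height counted? And what becomes of the number when the energy is taken at other levels on unchanged geometries?

What follows is electronic energy at ωB97M-V/def2-TZVP on geometries from B3LYP-D3(BJ)/def2-SVP in the gas phase wherever nothing else is named, with each barrier counted from the reactant at its lowest located minimum. For this step the calculation finds a barrier in electronic energy above the reactant at its lowest located minimum at ωB97M-V/def2-TZVP//B3LYP-D3(BJ)/def2-SVP in the gas phase that comes to 39.5 kcal/mol. The path has a starting point of its own as well, the structure at its reactant end. That structure is the zero of a barrier in electronic energy above the minimum at the reactant end of the path at ωB97M-V/def2-TZVP//B3LYP-D3(BJ)/def2-SVP in the gas phase that comes to 39.5 kcal/mol.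

The third question turns to the level of theory, and five levels can be set side by side for this one saddle point. With the saddle point and the minima on both sides kept as optimised at B3LYP-D3(BJ)/def2-SVP, the barrier in electronic energy above the reactant at its lowest located minimum in the gas phase comes to 34.1 kcal/mol at B3LYP-D3(BJ)/def2-SVP, 35.6 kcal/mol at B3LYP/6-31G(d), 32.2 kcal/mol at B3LYP-D3(BJ)/6-31G(d), 40.3 kcal/mol at M06-2X/def2-TZVP and 39.5 kcal/mol at ωB97M-V/def2-TZVP. Three of the others can also be read as shifts against the level of the geometries. Taking these in turn, in electronic energy in the gas phase, the change from B3LYP-D3(BJ)/def2-SVP to B3LYP/6-31G(d)//B3LYP-D3(BJ)/def2-SVP raises the barrier, counted from the reactant at its lowest located minimum, by 1.5 kcal/mol. Next, in electronic energy in the gas phase, the change from B3LYP-D3(BJ)/def2-SVP to B3LYP-D3(BJ)/6-31G(d)//B3LYP-D3(BJ)/def2-SVP lowers the barrier, counted from the reactant at its lowest located minimum, by 1.8 kcal/mol. Finally, in electronic energy in the gas phase, the change from B3LYP-D3(BJ)/def2-SVP to M06-2X/def2-TZVP//B3LYP-D3(BJ)/def2-SVP raises the barrier, counted from the reactant at its lowest located minimum, by 6.2 kcal/mol.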